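Student: This molecule can shift a group in two ways to give an allene; what separates the two channels?

Look at the reactant, `[H]/N=[C:1](\C)[C:9](=C)[C:2](C)=[O:4]`. At its centre sits C9, which carries a terminal methylene group by a double bond. C9 has two other neighbours. One is C1, the imine carbon, with a methyl group and a nitrogen that bears a hydrogen. The other is C2, the acetyl carbon, with a methyl group and the oxygen O4. The same molecule, labelled for the other channel, is `[H]/[N:8]=[C:1](\C)[C:9](=C)[C:2](C)=O`, where the imine nitrogen is N8.

In channel 2 the bond C1-O4 forms and the bond C9-C1 breaks. The product is `[H]/N=[C:1](\C)[O:4][C:2](C)=[C:9]=C`, in which the oxygen joins the two carbons and C9 is the middle carbon of an allene. In channel 1 the bond C2-N8 forms and the bond C2-C9 breaks. The product is `C=[C:9]=[C:1](C)[NH:8][C:2](C)=O`, again an allene, now with an acetamide group on it. In both channels the reacting atoms form a ring of four atoms at the transition state.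

What would one expect from the structures alone? A forecaster reasoned that the four-membered ring and the cost of building the allene should be common to both channels. In channel 1 it pictured a good nucleophile, the nitrogen lone pair, attacking the carbon it judged the most electrophilic in the molecule, and it expected the amide product to be strongly stabilised. For channel 2 the forecaster thought that the oxygen would be the poorer nucleophile and the imine carbon the poorer electrophile. It expected more charge separation at that transition state, and it expected a weaker pull toward the imidate product. The forecaster expected that channel 1 would have the lower barrier, with a clear gap between the two.

Now the saddle points. For channel 2 the calculation gives C1-O4 at 1.74 Å and C9-C1 at 2.07 Å at the transition state of channel 2. For channel 1 it gives C2-N8 at 1.57 Å and C2-C9 at 1.98 Å at the transition state of channel 1. A word on terms: by bond order is meant the Wiberg bond order in the IAO basis, at B3LYP-D3(BJ)/def2-SVP on the data set's geometries. On how far the bonds have changed: the two channels are about the same in the mean share of their change in bond order that the two forming and breaking bonds have made and the synchronicity, all at the transition state.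

For the energies we need a convention: the level is B3LYP-D3/TZVP in the gas phase and the energies are given in electronic energy, unless something else is named; a barrier is counted from the reactant as the data set optimised it on its own. The energies are the RGD1 data set's own, at B3LYP-D3/TZVP; the set assigned each saddle point to its reaction with a trained classifier and reports no path followed from any of them at a DFT level; bond orders and charges are ours, at B3LYP-D3(BJ)/def2-SVP on the data set's geometries.

On the products, the calculation finds that the reaction energy in electronic energy at B3LYP-D3/TZVP in the gas phase (between the molecules of the two sides, each as the data set optimised it on its own) on channel 2, 23.7 kcal/mol, is higher than that on channel 1, 4.2 kcal/mol.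

On which barrier is which: the blind forecast that channel 1 would have the lower barrier holds: the barrier in electronic energy at B3LYP-D3/TZVP in the gas phase (above the reactant as the data set optimised it on its own) on channel 2, 77.4 kcal/mol, is higher than that on channel 1, 48.2 kcal/mol. On the size of the gap: the blind forecast of 12.0 kcal/mol for the gap by which channel 1 would lie below the other, both barriers taken in electronic energy at B3LYP-D3/TZVP in the gas phase (above the reactant as the data set optimised it on its own), came out 17.2 kcal/mol too small. As the calculation has it, the barrier in electronic energy at B3LYP-D3/TZVP in the gas phase (above the reactant as the data set optimised it on its own) of channel 2 lies 29.2 kcal/mol above that of channel 1. No winner is named among these channels: the data set holds further channels from this reactant that are not told here.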